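The bonds to make and break in `CC/[N:3]=[C:6](\C)[N:1](C(F)F)[C:4](C)=O>>CC[N:3](/[C:6](C)=[N:1]/C(F)F)[C:4](C)=O` are C4-N3, which forms, and C4-N1, which breaks. The step drawn here, read from left to right, is a 1,3-shift of an acyl group between the two nitrogens of an amidine. The reactant is a single molecule, and its amidine core is the chain N3, C6, N1. C6 is the central carbon of that core: it carries a methyl group, a double bond to N3 and a single bond to N1. N3 has one further substituent, an ethyl group. N1 is bonded to three carbons: C6, C4 and the carbon of a difluoromethyl group, which bears two fluorine atoms and one hydrogen. C4 is the carbonyl carbon of an acetyl group, bonded to a methyl group and to the carbonyl oxygen as well as to N1. Read along the molecule, C4, N1, C6 and N3 make an open chain of four atoms, with the acyl carbon at one end and the ethyl-bearing nitrogen at the other. The product has the same atoms in a new arrangement. Its new bond is C4-N3, which puts the acetyl group on N3 beside the ethyl group. N1-C6 rises to a double bond and C6-N3 drops to a single bond. N1 now bears C6 and the difluoromethyl group alone. The two barriers are taken from the reactant at its lowest located minimum; one level serves throughout, B3LYP-D3(BJ)/def2-SVP, for geometries and harmonic frequencies too; free energies are for an ideal gas at 1 atm, 298.15 K; in this class one molecule passes through the saddle point. To reach a free energy of activation the electronic barrier is corrected for zero-point energy, for thermal enthalpy and, through minus the temperature times its change, for entropy. In electronic energy the barrier is 26.8 kcal/mol, in free energy 25.5 kcal/mol: this step's correction comes to -1.3 kcal/mol. -1.4 kcal/mol is the median correction over 86 of the class's steps, and -2.3 kcal/mol to -0.7 kcal/mol holds four in five of them; the step told here lies inside that range. On a further step of the class take 1.4 kcal/mol off the electronic barrier and keep a margin of 0.9 kcal/mol: that held in at least four of five counted steps. Here: 26.8 kcal/mol less 1.4 kcal/mol leaves 25.4 kcal/mol, against 25.5 kcal/mol computed: 0.1 kcal/mol apart, inside the margin.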